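Start with what sits on the reacting atoms. In `CC(=O)[C:1]#[N+:2][O-:5]` the carbon C1 carries an acetyl group and is tied to N2, which bears the formal positive charge, while O5 at the end of the chain bears the negative one. In `CC(=O)O[CH:7]=[CH2:4]` the alkene runs from C4, a plain methylene end, to C7, which carries the acetoxy group through its oxygen. The product `CC(=O)O[C@@H:7]1[O:5][N:2]=[C:1](C(C)=O)[CH2:4]1` is a five-membered ring. To get there, C1-C4 forms and O5-C7 forms, so the acetoxy-bearing carbon ends up next to the ring oxygen and the methylene end next to the acetyl-bearing carbon. The C4-C7 bond drops to a single bond and the C1-N2 triple bond drops to a double bond in the same step.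

How high is the climb to that saddle point? And how does the answer depend on the kind of energy in which it is quoted?

A convention has to be fixed at this point: the level is ωB97M-V/def2-TZVP//B3LYP-D3(BJ)/def2-SVP in the gas phase and the energies are given in electronic energy, unless something else is named; a barrier is counted from the separated molecules. On that footing the calculation finds a 13.5 kcal/mol barrier in electronic energy above the separated molecules at ωB97M-V/def2-TZVP//B3LYP-D3(BJ)/def2-SVP in the gas phase.

Now walk along the ladder of energy kinds for the same saddle point. With the vibrational ground level counted in, going from electronic energy to electronic energy with zero-point energy at B3LYP-D3(BJ)/def2-SVP in the gas phase raises the barrier, counted from the separated molecules, by 1.1 kcal/mol. The next rung is heat content, where going from electronic energy to enthalpy at B3LYP-D3(BJ)/def2-SVP in the gas phase moves the barrier, counted from the separated molecules, by 0.4 kcal/mol, which counts as about the same. Then comes the quantity a chemist thinks of when asking about rates, and the result is a 27.8 kcal/mol barrier in free energy (harmonic, 1 atm) above the separated molecules at ωB97M-V/def2-TZVP//B3LYP-D3(BJ)/def2-SVP in the gas phase. As for the size of that move, going from electronic energy to free energy (harmonic, 1 atm) at B3LYP-D3(BJ)/def2-SVP in the gas phase raises the barrier, counted from the separated molecules, by 14.2 kcal/mol.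

What do the softest vibrations do to this figure? In the treatment after Grimme, the entropy of each vibration is placed between that of a harmonic oscillator and that of a free rotor, moving closer to the rotor as the vibration gets softer, while zero-point energy and enthalpy are left harmonic. Handled this way, the step has a 28.6 kcal/mol barrier in free energy (low modes after Grimme, 1 atm) above the separated molecules at ωB97M-V/def2-TZVP//B3LYP-D3(BJ)/def2-SVP in the gas phase.

What remains is the standard state. With the harmonic entropies the computed value is a 25.9 kcal/mol barrier in free energy (harmonic, 1 M) above the separated molecules at ωB97M-V/def2-TZVP//B3LYP-D3(BJ)/def2-SVP in the gas phase. With the soft modes treated after Grimme the same saddle point stands at a 26.7 kcal/mol barrier in free energy (low modes after Grimme, 1 M) above the separated molecules at ωB97M-V/def2-TZVP//B3LYP-D3(BJ)/def2-SVP in the gas phase.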